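Begin with the drawing: `FC(F)(F)[C:1]1=[CH:7]CCC[C@H:2]1[N:4]=[N+:9]=[N-:8]>>FC(F)(F)[C:1]1=[CH:2]CCC[C@@H:7]1[N:8]=[N+:9]=[N-:4]`. The molecule is a six-membered carbon ring with three methylene groups in a row. C2 carries the azide group through N4, with N9 in the middle of the chain and N8 at its free end. C1, next to C2, carries the trifluoromethyl group and is doubly bonded to C7, a ring carbon with one hydrogen. Reading across the arrow, N8-C7 forms and N4-C2 breaks. C2-C1 rises to a double bond, and C1-C7 drops to a single bond. The azide chain is drawn in the same form on both sides, with N8 now the end bound to carbon and N4 the free end.

As drawn, from left to right, this step is a [3,3]-sigmatropic shift of an allylic azide (Winstein rearrangement). The two sides of this step are mirror images of one molecule, which a drawing without stereo marks does not show: the step is degenerate.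

What has to be known now? Does anything lie between the two ends, or is there one barrier to cross? The path has a single stage, and the calculation locates a saddle point with a single imaginary frequency of 322i cm-1.

How long are the two carbon-nitrogen bonds at that point? The optimised structure has 2.15 Å for N8-C7 and 2.15 Å for N4-C2 at the transition state. For scale, the reactant has N4-C2 at 1.49 Å at the reactant end of the path, and the product has N8-C7 at 1.49 Å at the product end of the path.

Lengths place the atoms, and a second measure is needed for the bonds themselves. The charges are IAO charges and the bond orders are of Wiberg's kind, in the IAO basis, at B3LYP-D3(BJ)/def2-SVP. By that measure, the saddle point carries a bond order of 0.32 for N8-C7 at the transition state and a bond order of 0.32 for N4-C2. How far has each bond come along its own change? N8-C7 stands at 35% of its change in bond order, and N4-C2 stands at 65% of its change in bond order. Along the path N8-C7 lags behind N4-C2. Where, then, does the saddle point lie between the two ends? On average the two forming and breaking bonds stand at 50% of their change in bond order at the transition state, and the saddle point is central.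

The two end nitrogens trade roles in this step, and a careful reader will ask what charge each carries on the way. The reactant has -0.19 e on N8 at the reactant end of the path and -0.30 e on N4. The saddle point has -0.31 e on N8 at the transition state and -0.31 e on N4.

Only now comes the question of height. Unless something else is named, an energy here is an electronic energy at ωB97M-V/def2-TZVP on geometries from B3LYP-D3(BJ)/def2-SVP in the gas phase, and a barrier is counted from the minimum at the reactant end of the path. The climb to the saddle point comes out as a 27.7 kcal/mol barrier in electronic energy above the minimum at the reactant end of the path at ωB97M-V/def2-TZVP//B3LYP-D3(BJ)/def2-SVP in the gas phase. Where does the step end? The calculation closes it with a 0.0 kcal/mol reaction energy in electronic energy between the minima at the two ends of the path at ωB97M-V/def2-TZVP//B3LYP-D3(BJ)/def2-SVP in the gas phase.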